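`Fc1ccc([C:7]#[N+:6][CH2-:8])cc1.c1coc(C[C:2]#[CH:5])n1>>Fc1ccc([C:7]2=[N:6][CH2:8][CH:5]=[C:2]2Cc2ncco2)cc1`

`Fc1ccc([C:7]#[N+:6][CH2-:8])cc1.COC(=O)OC[C:2]#[CH:5]>>COC(=O)OC[C:2]1=[CH:5][CH2:8][N:6]=[C:7]1c1ccc(F)cc1`

As drawn, from left to right, either reaction is a 1,3-dipolar cycloaddition of a nitrile ylide to an alkyne.

The oxazol-2-yl member and the methoxycarbonyloxy member differ at one place: the group carried by the methylene carbon of the alkyne partner. In the oxazol-2-yl member this group is an oxazole ring, joined through the ring carbon that lies between oxygen and nitrogen. In the methoxycarbonyloxy member it is an oxygen atom bearing a methoxycarbonyl unit. The rest of the two drawings is common. The nitrile ylide is the same molecule in both: a phenyl ring with a fluorine atom opposite its point of attachment is bonded to C7, C7 is triply bonded to N6, which carries the formal positive charge, and N6 is bonded to the methylene carbon C8, which carries the formal negative charge. The alkyne partner is terminal: C5 bears the hydrogen, and C2 bears the methylene carbon. Two bonds form, C7-C2 and C8-C5, and no bond breaks. C2-C5 is drawn as a triple bond in the alkyne and as a double bond in the product. The changed group stands on no reacting atom: it is attached to the methylene carbon, which is bonded to C2, so one atom separates it from an atom that takes on a new bond. Each product has a five-membered ring of C7, N6, C8, C5 and C2, with C7 double-bonded to N6 and bearing the fluorophenyl ring, C8 a ring methylene, C5 bearing a hydrogen, and C2 bearing the methylene carbon with the group of that member.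

Every barrier below is an electronic energy in the gas phase; which barrier is the lower is said only for gaps over 1.0 kcal/mol; one set of geometries, from B3LYP-D3(BJ)/def2-SVP, serves both levels; the two barriers have the same kind of zero: the separated molecules.

At B3LYP/def2-SVP the calculation gives 13.4 kcal/mol for the oxazol-2-yl member and 8.7 kcal/mol for the methoxycarbonyloxy member; between the two lies a gap of 4.7 kcal/mol, the methoxycarbonyloxy member being the lower.

The oxazol-2-yl member comes to a barrier of 2.4 kcal/mol at B3LYP-D3(BJ)/def2-SVP, the methoxycarbonyloxy member to one of 2.5 kcal/mol, a gap of 0.1 kcal/mol: too close to call.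

Between B3LYP/def2-SVP and B3LYP-D3(BJ)/def2-SVP the two barriers move by -11.0 kcal/mol (the oxazol-2-yl member) and -6.2 kcal/mol (the methoxycarbonyloxy member); the methoxycarbonyloxy member's barrier less the oxazol-2-yl member's makes a gap of -4.7 kcal/mol before the change and of +0.1 kcal/mol after, a move of 4.8 kcal/mol.

Across 242 counted pairs of 245 reactions in this class, a gap moves by 0.7 kcal/mol in the median where a barrier moves by 5.9 kcal/mol (sizes alone), and by 2.1 kcal/mol or less in eight pairs of ten; where the gap is called at B3LYP/def2-SVP, in 137 pairs, the order holds at B3LYP-D3(BJ)/def2-SVP in 104, turns in 15 and is too close to call in 18; this pair is one of those counted.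

Turning to a further pair of the class, the gap at B3LYP-D3(BJ)/def2-SVP is usually found within 2.1 kcal/mol of the gap at B3LYP/def2-SVP; the barriers themselves move at least twice as far: 5.9 kcal/mol in the median against 0.7 kcal/mol; what is counted is what the change of level does to a pair's gap, not the error of either level.

This pair's gap moves by 4.8 kcal/mol, beyond the allowance of 2.1 kcal/mol; the order of the two is called at B3LYP/def2-SVP and too close to call at B3LYP-D3(BJ)/def2-SVP.

How often such an estimate holds was counted on some computed cases of the class; for further cases it may hold less often.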